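In `CC[S@:6](=O)[O:1][CH2:7][C:5]#[C:3]c1ccccc1Cl>>CC[S:6](=O)(=[O:1])[C:3](c1ccccc1Cl)=[C:5]=[CH2:7]` the bonds to be made and broken are C3-S6, which forms, and C7-O1, which breaks. The step drawn here, read from left to right, is a [2,3] rearrangement of a propargyl sulfinate to an allenyl sulfone. The reactant is a sulfinate ester. Its sulfur, S6, is a stereocentre as drawn and has three neighbours: the methylene carbon of an ethyl group, a doubly bonded oxygen, and O1, the singly bonded oxygen that links it to the propargyl chain. The chain consists of the methylene carbon C7, bonded to O1, and of C5 and C3, the two alkyne carbons. C3 carries a phenyl ring with a chlorine ortho to the point of attachment. C3 lies two bonds away from C7, and the bond to sulfur is made at this alkyne end of the chain. In the product S6 has four neighbours: the ethyl carbon, two doubly bonded oxygens and C3, and it is no longer a stereocentre. O1-S6 rises to a double bond. C3-C5, a triple bond in the reactant, is a double bond in the product, and C5-C7 rises to a double bond. C3, C5 and C7 make up the allene, with C5 at its centre, C7 as a methylene end, and C3 as the end that bears the chlorophenyl ring and the sulfone sulfur. At the saddle point the reacting atoms C3, C5, C7, O1 and S6 form a ring of five atoms. No structure was relaxed in a solvent model: each such model acts on the gas-phase geometries as they are; as its zero a barrier has the reactant at its lowest located minimum; the level is B3LYP-D3(BJ)/def2-SVP throughout, and the kind of energy is electronic. This step's barrier stands at 35.7 kcal/mol in the gas phase and at 34.6 kcal/mol in a conductor-like polarizable continuum model of toluene; the shift with the change of medium is -1.1 kcal/mol. Among the steps counted for the class, 85 in all, this change of medium moves the barrier by -1.0 kcal/mol in the median; -1.6 kcal/mol to -0.7 kcal/mol covers eight of ten steps; this step, itself not counted, lies within that span. Where a further step of this class comes in, take 1.0 kcal/mol off its barrier in the gas phase to estimate the one in the conductor-like model of toluene, plus or minus 0.6 kcal/mol, the span's greatest distance from the median; the margin speaks of the shift alone and leaves open whether the continuum model is right; at 0.6 kcal/mol the margin is over half of the median's 1.0 kcal/mol: the rule says which way the barrier shifts rather than how far. Carried out on this step, the rule gives 35.7 kcal/mol less 1.0 kcal/mol, that is 34.7 kcal/mol; the calculation in the conductor-like model of toluene gives 34.6 kcal/mol, and that leaves 0.1 kcal/mol, inside the margin; with nothing taken off the gap would be 1.1 kcal/mol.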